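Let us start with the bonds, and you can follow them in `CC(=O)[C:2]#[N+:9][O-:7].C[C:1](C)=[CH:5]C=O>>CC(=O)[C:2]1=[N:9][O:7][C:1](C)(C)[C@H:5]1C=O`. C2-C5 forms and O7-C1 forms. These are the only two new bonds, and they join `CC(=O)[C:2]#[N+:9][O-:7]` to `C[C:1](C)=[CH:5]C=O`. In the drawn structures C2-N9 drops to a double bond and C5-C1 drops to a single bond. What comes of it? The product `CC(=O)[C:2]1=[N:9][O:7][C:1](C)(C)[C@H:5]1C=O`, with a ring that holds C2, N9, O7, C1 and C5. At the saddle point the reacting atoms form a ring of five atoms. C1 carries two methyl groups, C5 carries the aldehyde group, and C2 carries the acetyl group.

Now the questions you need to put. How high is the barrier of this step? And does that question have one answer, or does the answer depend on how the energy of the same saddle point is evaluated? Before any value makes sense you need a convention: barriers are counted from the separated molecules; unless something else is named they are given in electronic energy, in the gas phase, at ωB97M-V/def2-TZVP//B3LYP-D3(BJ)/def2-SVP. With that settled, the calculation finds a barrier in electronic energy above the separated molecules at ωB97M-V/def2-TZVP//B3LYP-D3(BJ)/def2-SVP in the gas phase that comes to 10.0 kcal/mol.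

What do other levels say of the very same geometries? Set side by side, on the geometries optimised at B3LYP-D3(BJ)/def2-SVP, the saddle point's and those of the minima on both sides, the barrier in electronic energy above the separated molecules in the gas phase comes to 6.3 kcal/mol at B3LYP-D3(BJ)/def2-SVP, 9.0 kcal/mol at B3LYP-D3(BJ)/def2-TZVP, 9.9 kcal/mol at ωB97X-D/def2-SVP, 12.7 kcal/mol at ωB97X-D/def2-TZVP and 10.0 kcal/mol at ωB97M-V/def2-TZVP. You can also read each one against the level of the geometry itself. Keeping the functional and changing the basis set, going from B3LYP-D3(BJ)/def2-SVP to B3LYP-D3(BJ)/def2-TZVP//B3LYP-D3(BJ)/def2-SVP, in electronic energy in the gas phase, raises the barrier, counted from the separated molecules, by 2.7 kcal/mol. Keeping the basis set and changing the functional, going from B3LYP-D3(BJ)/def2-SVP to ωB97X-D/def2-SVP//B3LYP-D3(BJ)/def2-SVP, in electronic energy in the gas phase, raises the barrier, counted from the separated molecules, by 3.6 kcal/mol. With both changed, going from B3LYP-D3(BJ)/def2-SVP to ωB97X-D/def2-TZVP//B3LYP-D3(BJ)/def2-SVP, in electronic energy in the gas phase, raises the barrier, counted from the separated molecules, by 6.4 kcal/mol.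

What is left? The surroundings of the molecules, which you can describe by continuum models. To begin with, going from the gas phase to a conductor-like polarizable continuum model of acetonitrile at B3LYP-D3(BJ)/def2-SVP, in electronic energy, raises the barrier, counted from the separated molecules, by 1.3 kcal/mol. Next, going from the gas phase to the SMD (solvation model based on density) continuum model of acetonitrile at B3LYP-D3(BJ)/def2-SVP, in electronic energy, raises the barrier, counted from the separated molecules, by 1.4 kcal/mol. Then, going from the gas phase to a conductor-like polarizable continuum model of toluene at B3LYP-D3(BJ)/def2-SVP, in electronic energy, moves the barrier, counted from the separated molecules, by 0.7 kcal/mol, which counts as about the same. Finally, going from the gas phase to the SMD (solvation model based on density) continuum model of toluene at B3LYP-D3(BJ)/def2-SVP, in electronic energy, raises the barrier, counted from the separated molecules, by 1.8 kcal/mol.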